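`CO[C@]1(c2c(O)ccc(OC[CH:2]=[CH2:4])[c:3]2)C=C(CC/C=C(\C)CCC=C(C)C)C(=O)O1`

How high is the barrier to joining C3 and C4 in the step we have drawn on the board, `CO[C@]1(c2c(O)ccc(OC[CH:2]=[CH2:4])[c:3]2)C=C(CC/C=C(\C)CCC=C(C)C)C(=O)O1>>CO[C@]1(c2c(O)ccc3[c:3]2[CH2:4][CH:2]CO3)C=C(CC/C=C(\C)CCC=C(C)C)C(=O)O1`?

In kind, the step is an attack of an aryl radical on an allyl group that closes a six-membered ring.

Let us read the left-hand structure slowly. C3 is the radical centre, a carbon of the aromatic ring with no substituent of its own. One of its neighbours in the ring bears the allyl ether oxygen, and the other bears the lactone ring. The hydroxyl group stands on the aromatic carbon next to the one bearing the lactone. On the allyl group, C4 is the terminal methylene carbon and C2 is the inner carbon, joined to the ether oxygen through a methylene group. The lactone also carries a long side chain with two carbon-carbon double bonds, and we see these drawn the same way on both sides.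

Now the right-hand structure. C4-C3 forms, and the new ring runs through C2, the methylene group, the ether oxygen and the aromatic carbon bearing it. C4-C2 becomes single, and the radical centre appears on C2. No drawn bond breaks.

So we ask two things about the geometry. How far apart are C3 and C4 in the transition structure, and how long is C4-C2 there? The computed structure shows C4-C3 of length 2.28 Å in the transition structure and C4-C2 measuring 1.35 Å at the transition state. Beside that picture we set C4-C2 measuring 1.32 Å at the reactant end and C4-C2 measuring 1.48 Å at the path's end. The new ring bond appears as C4-C3 measuring 1.52 Å at the product end.

What is the barrier, then, and where does the step finish? We turn to the energies: the measure is gas-phase free energy (1 atm, 298 K, low modes treated after Grimme), from the reactant-side minimum. Energies and geometries were produced by OrbMol v2, a neural network potential. The calculation gives a barrier that comes to 9.5 kcal/mol. For the whole step we have a reaction energy that comes to -29.2 kcal/mol between the two end minima. The path began from a single starting conformer. The potential imitates ωB97M-V/def2-TZVPD.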